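A: Seeing `C[C:9](=[CH2:2])[O:8][CH2:6][C:1]#[C:5]C1OCCO1>>C[C:9]([CH2:2][C:5](C1OCCO1)=[C:1]=[CH2:6])=[O:8]`, the forecaster thought of a cyclic transition state with partial bonds at both ends. The step drawn here, read from left to right, is a propargyl Claisen-type [3,3]-sigmatropic rearrangement to an allene. As drawn, C2 is the methylene end of the vinyl ether and C5 is the alkyne carbon bearing the acetal ring. C2-C5 forms and O8-C6 breaks, and the six atoms C2, C9, O8, C6, C1 and C5 make up the ring of the transition state.

B: What did the forecaster make of the groups?

A: The forecaster reasoned that the methyl group on C9 would stabilise the developing carbonyl at C9 and O8 and would lower the barrier a little. It expected the acetal ring on C5 to offer little acceleration. It thought the linear alkyne would have to bend at C5.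

B: And the look of the transition state?

A: The forecaster pictured the two carbons of the forming bond as still far apart. It expected the carbon-oxygen bond to be stretched and not yet severed. The forecaster concluded that the bonds would stand roughly midway and that the transition state would sit centrally on the path.

B: So what does the calculation find at the saddle point?

A: The optimised structure is a saddle point with a single imaginary frequency of 480i cm-1.

B: What length does the forming bond have there?

A: The saddle point has C2-C5 measuring 2.07 Å at the transition state, against C2-C5 measuring 1.52 Å at the product end of the path. The blind forecast of 2.20 Å for C2-C5 at the transition state turned out 0.13 Å too long, which counts as a hit.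

B: And the bond that breaks?

A: The calculation has O8-C6 measuring 1.42 Å at the reactant end of the path and O8-C6 measuring 1.67 Å at the transition state. For that same bond, the forecast of 1.95 Å for O8-C6 turned out 0.28 Å too long.

B: How high is the climb over this saddle point?

A: What follows is enthalpy at ωB97M-V/def2-TZVP on geometries from B3LYP-D3(BJ)/def2-SVP in the gas phase, with each barrier counted from the minimum at the reactant end of the path, wherever nothing else is named. The calculation gives a barrier of 25.3 kcal/mol at ωB97M-V/def2-TZVP//B3LYP-D3(BJ)/def2-SVP in the gas phase, in enthalpy, above the minimum at the reactant end of the path. The blind forecast of 28.0 kcal/mol for the barrier in enthalpy above the minimum at the reactant end of the path at ωB97M-V/def2-TZVP//B3LYP-D3(BJ)/def2-SVP in the gas phase turned out 2.7 kcal/mol too high. Over the whole step the computed change is a reaction energy of -28.6 kcal/mol at ωB97M-V/def2-TZVP//B3LYP-D3(BJ)/def2-SVP in the gas phase, in enthalpy, between the minima at the two ends of the path.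

B: What about the bonding at the saddle point?

A: The charges are IAO charges and the bond orders are of Wiberg's kind, in the IAO basis, at B3LYP-D3(BJ)/def2-SVP. The two bonds drawn as forming and breaking show a bond order of 0.40 for C2-C5 at the transition state and a bond order of 0.62 for O8-C6. Further round the ring the structure has a bond order of 1.28 for C9-O8 and a bond order of 1.30 for C6-C1. Across from them stand a bond order of 1.46 for C2-C9 and a bond order of 2.33 for C1-C5.

B: And the charges on the ring atoms?

A: The oxygen carries a charge of -0.34 e on O8 at the reactant end of the path, beside a charge of -0.39 e on O8 at the transition state. The methylene end carries a charge of -0.37 e on C2 at the reactant end of the path, beside a charge of -0.32 e on C2 at the transition state.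

B: And the path as a whole?

A: Along the path the bonds change in one stage, and along the path C2-C5 and O8-C6 change together. C2-C5 stands at 40% of its change in bond order at the transition state, and O8-C6 stands at 34% of its change in bond order. On average the two forming and breaking bonds stand at 37% of their change in bond order. The blind forecast that the transition state would be central does not hold: this is an early transition state.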